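In `CCC(=O)[c:1]1[n:5][n:8][cH:4][n:11][n:10]1.[CH:9]#[CH:6]>>CCC(=O)[C@@:1]12[N:5]=[N:8][C@@H:4]([N:11]=[N:10]1)[CH:6]=[CH:9]2`, C1 of the six-membered ring carries a propanoyl group, whose carbonyl carbon is bonded directly to the ring, and C4 on the opposite side of that ring carries a hydrogen. N5 and N10 stand next to C1, and N8 and N11 stand next to C4. The two carbons of the partner, C9 and C6, each carry one hydrogen.

As drawn, from left to right, this step is a Diels-Alder reaction of an azine with an alkyne.

Which bonds must change on the way to the product? Two bonds form, C1-C9 and C4-C6. The ring bonds C1-N10, N11-C4, C1-N5 and N8-C4 each drop to a single bond, while N10-N11 and N5-N8 each rise to a double bond. The triple bond C9-C6 stands as a double bond in the product. C1 and C4 are then bridgeheads, linked by three bridges of two atoms each: N5 and N8, N10 and N11, C9 and C6.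

Where do the structures behind the energies come from? The saddle point and the minima on both sides were optimised at B3LYP-D3(BJ)/def2-SVP. Three further levels are single points on those geometries: B3LYP-D3(BJ)/def2-TZVP, M06-2X/6-31G(d) and PBE0-D3(BJ)/def2-TZVP. For what comes next, energies are given in electronic energy at B3LYP-D3(BJ)/def2-SVP in the gas phase and a barrier is counted from the separated molecules, unless something else is named.

What does each change of level do to the barrier? The first change touches the basis set alone: in electronic energy in the gas phase, the change from B3LYP-D3(BJ)/def2-SVP to B3LYP-D3(BJ)/def2-TZVP//B3LYP-D3(BJ)/def2-SVP raises the barrier, counted from the separated molecules, by 2.7 kcal/mol. The second brings another functional and another basis set: in electronic energy in the gas phase, the change from B3LYP-D3(BJ)/def2-SVP to M06-2X/6-31G(d)//B3LYP-D3(BJ)/def2-SVP raises the barrier, counted from the separated molecules, by 1.2 kcal/mol. The third also replaces both: in electronic energy in the gas phase, the change from B3LYP-D3(BJ)/def2-SVP to PBE0-D3(BJ)/def2-TZVP//B3LYP-D3(BJ)/def2-SVP lowers the barrier, counted from the separated molecules, by 1.1 kcal/mol.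

How high is the barrier itself at each level? The calculation starts from a barrier of 10.0 kcal/mol above the separated molecules, in electronic energy at B3LYP-D3(BJ)/def2-SVP in the gas phase. With the basis set changed, the step stands at a barrier of 12.7 kcal/mol above the separated molecules, in electronic energy at B3LYP-D3(BJ)/def2-TZVP//B3LYP-D3(BJ)/def2-SVP in the gas phase. The next level in the same order brings a barrier of 11.2 kcal/mol above the separated molecules, in electronic energy at M06-2X/6-31G(d)//B3LYP-D3(BJ)/def2-SVP in the gas phase. The last one brings a barrier of 8.9 kcal/mol above the separated molecules, in electronic energy at PBE0-D3(BJ)/def2-TZVP//B3LYP-D3(BJ)/def2-SVP in the gas phase.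

What remains is the energy between the two ends of the step, taken in the same order of levels. The geometry's own level yields a reaction energy that comes to -46.1 kcal/mol between the separate, relaxed molecules of the two sides, in electronic energy at B3LYP-D3(BJ)/def2-SVP in the gas phase. Changing the basis set yields a reaction energy that comes to -41.4 kcal/mol between the separate, relaxed molecules of the two sides, in electronic energy at B3LYP-D3(BJ)/def2-TZVP//B3LYP-D3(BJ)/def2-SVP in the gas phase. The next level brings a reaction energy that comes to -48.7 kcal/mol between the separate, relaxed molecules of the two sides, in electronic energy at M06-2X/6-31G(d)//B3LYP-D3(BJ)/def2-SVP in the gas phase. The last one brings a reaction energy that comes to -52.0 kcal/mol between the separate, relaxed molecules of the two sides, in electronic energy at PBE0-D3(BJ)/def2-TZVP//B3LYP-D3(BJ)/def2-SVP in the gas phase.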